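Start at the bond between a carbonyl carbon and the nitrogen attached to it: that bond is the axis. In compound P, `O(CC)[c:1]1cccc(C)[c:2]1[NH:6][C:8]([c:7]1[n:5]nn(c1C)-c1ccc(C)cc1)=[O:3]`, it is C8-N6, and in compound Q, `c1[c:15]([N:13]([C:11]([c:12]2ccccc2F)=[O:14])[CH2:9][c:10]2ccc(Cl)cc2)nccc1`, it is C11-N13. Each shows a turn around the bond from carbon to nitrogen of an N-aryl amide. At the axis the pair share a plan: a carbonyl oxygen and an aromatic ring on the carbon, and an aromatic ring on the nitrogen. Both geometries and energies come from a neural network potential, OrbMol v2. The difference sits first on the nitrogen. N6 carries a hydrogen, H6, beside its benzene ring, which joins at C2 and has an ethoxy group at C1 and a methyl group on the other ring carbon bonded to C2. N13 carries carbons alone: a methylene carbon, C9, leading to C10 of a chlorophenyl ring, and C15 of a pyridine ring, whose ring nitrogen is bonded to C15. The carbonyl side differs as well. C7 of compound P lies in a triazole ring, with N5 bonded to it, and that ring bears a methyl group and a tolyl group, while C12 of compound Q lies in a benzene ring with a fluorine on the neighbouring carbon.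

What does the turn do in compound P? C2 and H6 of compound P trade places: C2 is on the side of O3 at the outset, H6 at the finish. Read the torsion as your gauge. The torsion angle O3-C8-N6-H6 of compound P goes from about -165° at the outset to 60° at the top and to about 0° at the finish. Now take a ruler to the centre of the drawing. At the top C8-N6 of compound P comes to 1.44 Å; it is 1.36 Å at the outset and 1.36 Å at the finish. The total of the bond angles around N6 of compound P moves from 356° through about 335° at the top to 359°. What of the amide hydrogen and the triazole nitrogen? At the top H6···N5 of compound P comes to 3.5 Å; it is 2.3 Å at the outset and 3.9 Å at the finish. What else moves? A turn about C2-N6 of compound P comes with the motion, and at the top the tilt about C2-N6, counted from flat, of compound P comes to about 45°; it is about 60° at the outset and about 50° at the finish. The zero is the starting minimum, in gas-phase electronic energy. Your figure for the climb is a 17.9 kcal/mol barrier for compound P. A single starting conformer stands behind each barrier. Now look at where the step lands. The step of compound P ends 4.2 kcal/mol above its start, and that leaves a return barrier of compound P of 13.7 kcal/mol.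

Turn now to compound Q, with its carbons on the nitrogen. Which group holds the oxygen's side? The side of O14 of compound Q is held by C9 at the outset and by C15 at the finish. C11-N13 of compound Q is 1.37 Å at the outset, 1.43 Å at the top and 1.37 Å at the finish. Which other bonds join in? C11-C12 of compound Q turns as well on the way, and a turn about C9-C10 of compound Q comes with the motion. The calculation shows a barrier of 12.7 kcal/mol for compound Q, and the second minimum of compound Q sits 2.5 kcal/mol above the first.

Before you compare, recall where these figures come from. The potential approximates ωB97M-V with def2-TZVPD. Which compound asks for the steeper climb? Compound P has the higher barrier, 5.2 kcal/mol above that of compound Q. Read that gap with the whole drawing in view, ethoxy group and chlorophenyl ring included. These molecules differ in more than the groups beside the axis. Then look once again at the axis in each drawing. Each molecule has one computed saddle point here, and others may exist.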